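`C/[CH:2]=[N:3]\[C:9](O)=[N:1]\N`

One bond has to be made here, C2-N1, and nothing is cut outright. The starting material `C/[CH:2]=[N:3]\[C:9](O)=[N:1]\N` is an open chain. C2 carries a methyl group and is drawn doubly bonded to N3. N3 is joined to C9, which bears the hydroxyl group, and C9 is drawn doubly bonded to N1, the nitrogen that carries the amino group. When C2-N1 closes, the double bonds have to be redrawn around the new ring. C2-N3 drops to a single bond. C9-N3 rises to a double bond. C9-N1 drops to a single bond. The outcome is `C[CH:2]1[N:1](N)[C:9](O)=[N:3]1`, a ring of four atoms as drawn, with the methyl, hydroxyl and amino groups still attached where they were.

At the saddle point the reacting atoms C2, N3, C9 and N1 form a ring of four atoms. For anyone planning to use such a closure, the questions are plain. How high is the climb from the open chain to that saddle point? Where does the closed product lie relative to the chain? And how far does each answer depend on the level chosen for the energies?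

A word on conventions comes before any energy: barriers are counted from the minimum at the reactant end of the path; unless something else is named they are given in electronic energy, in the gas phase, at B3LYP-D3(BJ)/def2-SVP. That is also the level at which the saddle point and the minima on both sides were optimised; every other level named below is a single point on those structures.

For the climb, with the saddle point and the minima on both sides kept as optimised at B3LYP-D3(BJ)/def2-SVP, the barrier in electronic energy above the minimum at the reactant end of the path in the gas phase comes to 36.2 kcal/mol at B3LYP-D3(BJ)/def2-SVP, 36.4 kcal/mol at B3LYP/def2-SVP and 36.4 kcal/mol at M06-2X/def2-TZVP. At the level of the geometries, the ring closure has a reaction energy in electronic energy between the minima at the two ends of the path at B3LYP-D3(BJ)/def2-SVP in the gas phase that comes to 15.8 kcal/mol.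

Next in line by name is the same recipe minus its added correction term, and set against B3LYP-D3(BJ)/def2-SVP, B3LYP/def2-SVP//B3LYP-D3(BJ)/def2-SVP moves the barrier, counted from the minimum at the reactant end of the path, by 0.2 kcal/mol, which counts as about the same, both in electronic energy in the gas phase. For the product side the calculation returns a reaction energy in electronic energy between the minima at the two ends of the path at B3LYP/def2-SVP//B3LYP-D3(BJ)/def2-SVP in the gas phase that comes to 15.9 kcal/mol.

The remaining level differs in both parts of its name, and set against B3LYP-D3(BJ)/def2-SVP, M06-2X/def2-TZVP//B3LYP-D3(BJ)/def2-SVP moves the barrier, counted from the minimum at the reactant end of the path, by 0.2 kcal/mol, which counts as about the same, both in electronic energy in the gas phase. The closed ring there comes with a reaction energy in electronic energy between the minima at the two ends of the path at M06-2X/def2-TZVP//B3LYP-D3(BJ)/def2-SVP in the gas phase that comes to 11.6 kcal/mol.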